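`C[C:8](=[O:5])[N:3](c1cccc(F)c1)[SiH3:7]`

Three groups sit on N3 in the reaction `C[C:8](=[O:5])[N:3](c1cccc(F)c1)[SiH3:7]>>C/[C:8]([O:5][SiH3:7])=[N:3]\c1cccc(F)c1`: a silyl group attached through Si7, an acetyl group attached through C8, and a phenyl ring with a fluorine atom meta to the ring carbon bonded to N3. Next to N3, C8 bears a methyl group and the doubly bonded O5. The step drawn here, read from left to right, is a 1,3-shift of a silyl group from nitrogen to oxygen.

What is the starting molecule? The species `C[C:8](=[O:5])[N:3]([SiH3:7])c1cccc(F)c1` is an amide with no hydrogen on its nitrogen. N3 has three single bonds, one each to Si7, C8 and the ring. Si7 bears three hydrogens besides its bond to N3. O5 is bonded to C8 alone.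

Which bonds change? The bond Si7-N3 breaks and the bond Si7-O5 forms. Between these two atoms stands C8, which is bonded to both N3 and O5. The bond N3-C8 rises to a double bond, and the bond C8-O5 drops to a single bond.

Which parts stay as they are? The methyl group remains on C8, and the fluorinated ring remains on N3. Si7 keeps its three hydrogens, and the fluorine atom keeps its place on the ring.

What is new in the product? The species `C/[C:8](=[N:3]\c1cccc(F)c1)[O:5][SiH3:7]` has a silyl group on oxygen and a carbon-nitrogen double bond. O5 now bears C8 and Si7, while N3 bears the ring and its double bond to C8. Both molecules are neutral as drawn, and the phenyl ring is the only ring on either side.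

Gas phase, electronic energies, barriers from the reactant at its lowest located minimum; the geometries come from B3LYP-D3(BJ)/def2-SVP. At B3LYP/def2-SVP this step's barrier is 10.9 kcal/mol, at B3LYP-D3(BJ)/def2-SVP 12.2 kcal/mol: a move by +1.3 kcal/mol. The 105 steps of its class computed alike show +1.0 kcal/mol in the median for that change, eight of ten between +0.5 kcal/mol and +1.4 kcal/mol: this step lies inside that span. What to allow for on a next step of this class computed alike: 0.5 kcal/mol around the barrier at B3LYP/def2-SVP with the class's median added, as in eight of ten or more of these steps. On this step itself 10.9 kcal/mol with the median added gives 11.9 kcal/mol, 0.3 kcal/mol from the 12.2 kcal/mol at B3LYP-D3(BJ)/def2-SVP: within that allowance; taken as it is, the barrier at B3LYP/def2-SVP misses that at B3LYP-D3(BJ)/def2-SVP by 1.3 kcal/mol; this step is one of the 105 steps counted.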